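Student: How high is the barrier of this sulfonium ylide step, and what can I carry over to a further step of the same class?

Tutor: Let us begin with the drawing, `CC[S+:4]([CH2:2][CH3:9])[CH-:8]c1cccc(Cl)c1>>[CH2:9]=[CH2:2].CC[S:4][CH2:8]c1cccc(Cl)c1`, and with what sits on the reacting atoms. The reactant `CC[S+:4]([CH-:8]c1cccc(Cl)c1)[CH2:2][CH3:9]` has S4 at its centre, with a formal positive charge and three carbons attached: one ethyl group that holds no reacting atom, a second ethyl group whose methylene carbon is C2 and whose methyl carbon is C9, and C8. C8 carries the formal negative charge, one hydrogen and a phenyl ring with a chlorine in the meta position. H9 is one of the three hydrogens on C9. Along the bonds the named atoms form an open chain: C8, S4, C2, C9, H9.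

As drawn, from left to right, this step is an alpha',beta elimination of a free sulfonium ylide over five centres, the ylide carbon taking the beta hydrogen, giving an alkene and a sulfide.

H9-C9 breaks, H9-C8 forms and C2-S4 breaks. C9-C2 rises to a double bond. C2 and C9 now make up ethene, `C=C`, and S4 and C8 stand in the sulfide `CC[S:4][CH2:8]c1cccc(Cl)c1`, where S4 is neutral with two carbons attached and C8 bears two hydrogens and no charge.

In this class one molecule passes through the saddle point; level, geometries and harmonic frequencies: B3LYP-D3(BJ)/def2-SVP; an ideal gas, 298.15 K, 1 atm; barriers count from the reactant at its lowest located minimum. A Gibbs free energy of activation adds to the electronic barrier the changes in zero-point energy, thermal enthalpy and, times minus the temperature, entropy. The electronic barrier of this step, 13.1 kcal/mol, becomes 11.3 kcal/mol in free energy: the correction amounts to -1.8 kcal/mol. With 62 of the class's steps counted the median correction is -1.9 kcal/mol; four in five range from -2.4 kcal/mol to -1.3 kcal/mol; the step told here lies inside that range. On a further step of the class take 1.9 kcal/mol off the electronic barrier and keep a margin of 0.6 kcal/mol: that held in at least four of five counted steps. Here: 11.2 kcal/mol with the median correction, 11.3 kcal/mol by the calculation: 0.1 kcal/mol apart, inside the margin. On the same geometries the more reliable ωB97M-V/def2-TZVP gives this step an electronic barrier of 22.5 kcal/mol.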